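Look at the drawn reaction, and you see the whole cast: `C1CC1[NH2+:2][BH3-:9].C1CC1[N:6]=[CH2:3]>>C1CC1[NH:2][BH2:9].C1CC1[NH:6][CH3:3]`. On one side stands `[BH3-:9][NH2+:2]C1CC1`, with a cyclopropyl group on N2 and B9 bonded to N2. On the other side stands `[CH2:3]=[N:6]C1CC1`, with a cyclopropyl group on N6, and N6 is double-bonded to C3. What moves? H2 goes from N2 to N6, and H9 goes from B9 to C3. Now make the one change: the second member has `[CH2:3]=[N:6]c1ccccc1F`, where a 2-fluorophenyl group replaces the cyclopropyl group on N6. Everything else stays. Where does that group sit? Directly on N6, an atom that gains a bond to the former H2, and next to C3, which gains a bond to the former H9.

What would you expect from these structures? The forecaster reasoned that the saturated cyclopropyl group would leave C3 a poorer target for H9. It reasoned that the aryl ring with its ortho fluorine would pull density from the imine and make C3 more electrophilic. The forecaster assumed that the transfer of H9 would govern the barrier. It thought that a less basic N6 and conjugation with the ring would cancel part of that gain. The forecaster concluded that the 2-fluorophenyl member should have the lower barrier, with the offset shrinking the margin.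

The level is ωB97M-V/def2-TZVP//B3LYP-D3(BJ)/def2-SVP in the gas phase, the energies are given in electronic energy and a barrier is counted from the separated molecules, unless something else is named. On the direction of the effect, the blind forecast that the 2-fluorophenyl member would have the lower barrier holds: the barrier in electronic energy above the separated molecules at ωB97M-V/def2-TZVP//B3LYP-D3(BJ)/def2-SVP in the gas phase for the cyclopropyl member, 13.2 kcal/mol, is higher than that for the 2-fluorophenyl member, 5.9 kcal/mol. The blind forecast of 2.0 kcal/mol for the gap by which the 2-fluorophenyl member would lie below the other, both barriers taken in electronic energy above the separated molecules at ωB97M-V/def2-TZVP//B3LYP-D3(BJ)/def2-SVP in the gas phase, came out 5.3 kcal/mol too small. What is the figure to carry forward? The barrier in electronic energy above the separated molecules at ωB97M-V/def2-TZVP//B3LYP-D3(BJ)/def2-SVP in the gas phase of the cyclopropyl member lies 7.3 kcal/mol above that of the 2-fluorophenyl member.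

Now open each transition state and take the bonds one at a time. The charges are IAO charges and the bond orders are of Wiberg's kind, in the IAO basis, at B3LYP-D3(BJ)/def2-SVP. Start where the group stands, at N6, with the H2-N6 bond that forms there. H2-N6 at the transition state of the cyclopropyl member, 1.35 Å, is shorter than that bond at the transition state of the 2-fluorophenyl member, 1.51 Å. Next, ask about C3, the other atom of the imine: how close has H9 come? H9-C3 at the transition state of the cyclopropyl member, 1.48 Å, is longer than that bond at the transition state of the 2-fluorophenyl member, 1.42 Å. Setting the two forming bonds against each other in one member, at the transition state of the 2-fluorophenyl member, H2-N6 is less advanced than H9-C3.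

What of B9, the atom that H9 leaves? The charge on B9 at the transition state of the 2-fluorophenyl member, -0.19 e, is more positive than that at the transition state of the cyclopropyl member, -0.22 e. The two members are about the same in the B9-H9 distance, the charge on H2, the charge on N2, the charge on H9, the charge on C3 and the charge on N6, all at the transition state. For H9 on its way from B9 to C3, at the transition state of the cyclopropyl member, B9-H9 and H9-C3 are about equally far along, and at the transition state of the 2-fluorophenyl member, B9-H9 and H9-C3 are about equally far along. Where on the path do these saddle points stand? The transition state is early in both members. And where does the step end? The reaction energy in electronic energy between the separate, relaxed molecules of the two sides at ωB97M-V/def2-TZVP//B3LYP-D3(BJ)/def2-SVP in the gas phase for the cyclopropyl member, -29.7 kcal/mol, is higher than that for the 2-fluorophenyl member, -35.9 kcal/mol.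

That leaves H2 between N2 and N6. H2-N2 and H2-N6 are about equally far along at the transition state of the cyclopropyl member, and H2-N2 and H2-N6 are about equally far along at the transition state of the 2-fluorophenyl member. On the N2 side, H2-N2 at the transition state of the 2-fluorophenyl member, 1.13 Å, is shorter than that bond at the transition state of the cyclopropyl member, 1.23 Å. Does the H2-N2 distance at the transition state go with the barrier here?

In this pair the lower barrier in electronic energy above the separated molecules at ωB97M-V/def2-TZVP//B3LYP-D3(BJ)/def2-SVP in the gas phase goes with the shorter H2-N2 distance at the transition state.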